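Which bonds have to be made and broken in `C[n:1]1[n:6][c:7](-c2ccc(Br)cc2)[o:9][c:3]1=O>>C[N-:1][N+:6]#[C:7]c1ccc(Br)cc1.O=[C:3]=[O:9]`? The step drawn here, read from left to right, is a loss of carbon dioxide from a 1,3,4-oxadiazol-2(3H)-one to a nitrile imine.

Take the reactant. You have a five-membered ring whose atoms run N1, N6, C7, O9, C3 and close back on N1. What hangs on that ring? N1 carries a methyl group, C7 carries a phenyl ring with bromine in the para position, and C3 carries an exocyclic oxygen as a carbonyl group. N6 and O9 carry nothing beyond their two ring neighbours. C3 therefore stands between N1 and O9, and C7 stands between N6 and O9.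

Now, which bonds go? Two ring bonds break: C7-O9 and N1-C3. Where do those cuts leave you? They divide the ring into two fragments, with N1, N6 and C7 in one and C3 and O9 in the other.

And what is made? No pair of atoms that stood apart in the reactant gets joined, so you look at bonds already there. C3-O9 rises to a double bond, and the fragment leaves as carbon dioxide, with C3 double-bonded to both of its oxygens. In the other product, C7-N6 rises to a triple bond, and C7 bears that bond and the bromophenyl ring. N6 carries a formal positive charge. N1 stays joined to N6, keeps its methyl group and carries a formal negative charge.

Barriers from the reactant at its lowest located minimum, in electronic energy, in the gas phase, on geometries optimised at B3LYP-D3(BJ)/def2-SVP. This step's barrier is 55.0 kcal/mol at B3LYP/def2-SVP and 55.1 kcal/mol at B3LYP-D3(BJ)/def2-SVP: it moves by +0.1 kcal/mol. That move has a median of +0.1 kcal/mol in its class (54 steps computed alike) and runs from -0.1 kcal/mol to +0.2 kcal/mol in eight of ten: this step lies inside that span. A small median move, +0.1 kcal/mol: what counts on a next step of this class computed alike is the allowance, 0.2 kcal/mol around the barrier at B3LYP/def2-SVP with the median added: it held in eight of ten or more of these steps. On this step itself 55.0 kcal/mol with the median added gives 55.1 kcal/mol, 0.0 kcal/mol from the 55.1 kcal/mol at B3LYP-D3(BJ)/def2-SVP: within that allowance; taken as it is, the barrier at B3LYP/def2-SVP misses that at B3LYP-D3(BJ)/def2-SVP by 0.1 kcal/mol; this step is one of the 54 steps counted.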